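Two bonds have to be made in `C[N:8]=[N+:1]=[N-:4].O=S(=O)(c1ccc(Cl)cc1)[C:6]#[N:2]>>C[n:8]1[n:1][n:4][n:2][c:6]1S(=O)(=O)c1ccc(Cl)cc1`: N8-C6 and N4-N2. No bond has to break outright, though N1-N4 is drawn double and C6-N2 is drawn triple on the left, and both stand in the ring on the right. As drawn, from left to right, this step is a 1,3-dipolar cycloaddition of an organic azide to a cyano group. Partner A is `C[N:8]=[N+:1]=[N-:4]`, which bears N1, N4 and N8, and partner B is `[N:2]#[C:6]S(=O)(=O)c1ccc(Cl)cc1`, which bears N2 and C6. The product holds a five-membered ring. N8 carries a methyl group, and C6 carries the sulfonyl group with its chlorophenyl ring. A sceptic wants several things settled here, and the drawing settles none of them. How far apart are the reacting atoms at the saddle point? How far has each new bond come there? What remains of the multiple bonds? Does charge pass between the partners, and in which direction?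

The saddle point itself needs checking before anything else: is it a genuine one? The optimised structure has a single imaginary frequency of 406i cm-1. Its geometry has N8-C6 at 1.86 Å and N4-N2 at 2.32 Å at the transition state. The yardstick for those distances lies in the product, with N8-C6 at 1.35 Å at the product end of the path and N4-N2 at 1.35 Å. A distance alone says nothing of how much bond is present, so a second measure is needed. Charges are IAO charges and bond orders are Wiberg bond orders in the IAO basis, at B3LYP-D3(BJ)/def2-SVP. With that measure the saddle point has an N8-C6 bond order of 0.44 at the transition state and an N4-N2 bond order of 0.26. As fractions of the whole change, N8-C6 has made 34% of its change in bond order, and N4-N2 has made 19% of its change in bond order. On average the two forming bonds stand at 27% of their change in bond order, and this is an early transition state. What of the multiple bonds drawn in the reactants? The same structure has an N1-N4 bond order of 2.21 at the transition state and a C6-N2 bond order of 2.49. Is there a stop on the way, some intermediate to look for? Along the path the bonds change in one stage.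

Now the direction of charge. Partner A has given up 0.21 e of charge at the transition state, and partner B has taken up 0.21 e of charge at the transition state. Can it be traced to one atom? Take the nitrogen of the cyano group, with -0.16 e on N2 at the reactant end of the path and -0.28 e on N2 at the transition state.

Only now does height become a fair question. Energies are given in electronic energy at ωB97M-V/def2-TZVP//B3LYP-D3(BJ)/def2-SVP in the gas phase and a barrier is counted from the separated molecules, unless something else is named. The calculation arrives at a barrier that comes to 15.3 kcal/mol in electronic energy above the separated molecules at ωB97M-V/def2-TZVP//B3LYP-D3(BJ)/def2-SVP in the gas phase. How much does that figure lean on the method? Level after level on the same structures (the saddle point and the minima on both sides, from B3LYP-D3(BJ)/def2-SVP), the barrier in electronic energy above the separated molecules in the gas phase reads 7.5 kcal/mol at B3LYP-D3(BJ)/def2-SVP, 15.3 kcal/mol at B3LYP/6-31G(d), 13.5 kcal/mol at ωB97X-D/6-311+G(d,p), 11.1 kcal/mol at ωB97X-D/def2-SVP and 15.3 kcal/mol at ωB97M-V/def2-TZVP. And where does the step end? The last figure is a reaction energy that comes to -42.4 kcal/mol in electronic energy between the separate, relaxed molecules of the two sides at ωB97M-V/def2-TZVP//B3LYP-D3(BJ)/def2-SVP in the gas phase.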